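`CC(C)(C)O[C@H:8]1[CH:4]=[CH:6][CH2:7]1>>CC(C)(C)O/[CH:8]=[CH:4]/[CH:6]=[CH2:7]` and `FC(F)[C@@H:8]1[CH:4]=[CH:6][CH2:7]1>>FC(F)/[CH:8]=[CH:4]/[CH:6]=[CH2:7]`.

The two reactions shown share their class: either one, taken from left to right as drawn, is an electrocyclic ring opening of a cyclobutene.

The single change between the two reactions is the group on C8: a tert-butoxy group, bound through oxygen, in the tert-butoxy member, and a difluoromethyl group, bound through carbon, in the difluoromethyl member. The left-hand side of each reaction is a cyclobutene bearing that group. The right-hand side is an open chain with two carbon-carbon double bonds, the group at one end and a methylene end at the other. In both reactions, C8-C7 breaks and the ring is gone. C8-C4 rises to a double bond, C6-C7 rises to a double bond, and C4-C6 drops to a single bond. On the left-hand side, the changed group sits on C8, one end of the bond that breaks. On the right-hand side, it sits on the same atom, C8, now one end of the new double bond to C4.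

The same structures, those optimised at B3LYP-D3(BJ)/def2-SVP, are used at both levels; the four reaction energies are electronic energies, computed for the gas phase; lower means more negative or less positive, and a lower member is named only where the two differ by more than 1.0 kcal/mol; one definition serves both members: right-hand side less left-hand side, taken between the reactant and the product, each at its lowest located minimum.

The reaction energies at B3LYP-D3(BJ)/def2-SVP are -17.0 kcal/mol (the tert-butoxy member) and -10.6 kcal/mol (the difluoromethyl member): a difference of 6.4 kcal/mol, and the tert-butoxy member lies lower.

At ωB97M-V/def2-TZVP, -12.4 kcal/mol is computed as the reaction energy of the tert-butoxy member, -7.6 kcal/mol as that of the difluoromethyl member: a difference of 4.8 kcal/mol, and the tert-butoxy member lies lower.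

On paper, the difluoromethyl member's reaction forwards and the tert-butoxy member's backwards add up to an exchange, whose energy is the difluoromethyl member's reaction energy less the tert-butoxy member's.

Between B3LYP-D3(BJ)/def2-SVP and ωB97M-V/def2-TZVP the shifts in reaction energy are +4.6 kcal/mol for the tert-butoxy member, +3.0 kcal/mol for the difluoromethyl member; that takes the difference from +6.4 kcal/mol to +4.8 kcal/mol: a change of 1.6 kcal/mol.

In this class, where 177 pairs of 120 reactions are counted, signs aside, the median is 3.1 kcal/mol for a reaction energy's shift and 0.7 kcal/mol for a difference's change, and 1.6 kcal/mol bounds the change in eight pairs out of ten; a lower member is named at B3LYP-D3(BJ)/def2-SVP in 114 pairs; at ωB97M-V/def2-TZVP that member stays lower in 95, gives way in none, and the call is too close in 19; this pair is one of the pairs counted for the class.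

For one more pair from the class, the difference at ωB97M-V/def2-TZVP can be put equal to the one at B3LYP-D3(BJ)/def2-SVP, a rule that is off by 1.6 kcal/mol or less eight times out of ten; the lower member stays the lower in 95 of 114 pairs that can be ranked; a difference changes by 0.7 kcal/mol in the median, a reaction energy on its own shifts by 3.1 kcal/mol: at least twice as much; whether either level is right in itself, these counts do not say.

The rule, applied to this pair, misses by 1.6 kcal/mol, within the 1.6 kcal/mol allowed; at B3LYP-D3(BJ)/def2-SVP as at ωB97M-V/def2-TZVP, the lower reaction energy belongs to the tert-butoxy member.

How often such an estimate holds was counted on some computed cases of the class; for further cases it may hold less often.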